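Let us put the step on the board and start with what has to change: `C[C:8]#[N+:5][S-:7].C[C:4](c1cccnc1)=[CH2:6]>>C[C:8]1=[N:5][S:7][C@:4](C)(c2cccnc2)[CH2:6]1`. Two bonds form, C8-C6 and S7-C4. Nothing is drawn as breaking outright. C6-C4 drops to a single bond, and C8-N5 is drawn triple on the left and double on the right.

As drawn, from left to right, this step is a 1,3-dipolar cycloaddition of a nitrile sulfide to an alkene.

Let us read the atoms one by one. In the molecule on the left, C8 bears a methyl group and is bonded to N5, and N5 is bonded to S7. N5 carries the formal positive charge and S7 the formal negative charge. The new bonds go to the two ends of that chain, C8 and S7, while N5, in the middle, gains no new neighbour. In the other molecule, C6 is the methylene end of the double bond, and C4 carries a methyl group and a pyridine ring.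

Now we walk round the ring on the right: C8, N5, S7, C4, C6 and back to C8. The product as drawn holds a five-membered ring beside its pyridine ring, and it carries no formal charges. C4 has four neighbours there other than hydrogen: the methyl group, the pyridine ring, S7 and C6. S7 has two neighbours on the right, N5 and C4. C6 now stands as a ring methylene between C8 and C4.

That is all the drawing tells us, and three things remain open. How high is the climb? Where along the path does the transition state lie? And do the two new bonds change together or one after the other?

We need two conventions on the board. For the energies, the level is B3LYP-D3(BJ)/def2-SVP in the gas phase and the energies are given in electronic energy, unless something else is named; a barrier is counted from the complex of the two partners. For the bonds, the bond orders are of Wiberg's kind, in the IAO basis.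

We begin by looking at the two pairs of atoms that have to become bonded, C8 with C6 and S7 with C4. 2% into the stretch of the path in which the bonds change, the electronic energy at B3LYP-D3(BJ)/def2-SVP in the gas phase stands at 8.8 kcal/mol above the complex of the two partners; C8-C6 is 2.58 Å long (bond order 0.06), S7-C4 is 3.11 Å long (0.05).

Now for the height of the climb. The calculation finds a barrier in electronic energy above the complex of the two partners at B3LYP-D3(BJ)/def2-SVP in the gas phase that comes to 13.3 kcal/mol, and beside it stands a barrier in electronic energy above the complex of the two partners at ωB97M-V/def2-TZVP//B3LYP-D3(BJ)/def2-SVP in the gas phase that comes to 17.6 kcal/mol.

Where on the stretch does the top of that climb stand? The transition state lies at 26% of the stretch of the path in which the bonds change, and judged by how far the bond changes have come, the transition state is early.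

How many stages do we have to draw for this profile? The path has a single stage.

Next we take the two new bonds each on its own and ask where along the stretch each one reaches the middle of its change. C8-C6 is half changed at 35% of the stretch of the path in which the bonds change, and S7-C4 is half changed at 51% of that stretch.

Our eyes go back to the same two pairs of atoms, now at the last point of the stretch, and to the energy there. 100% into the stretch of the path in which the bonds change, the electronic energy at B3LYP-D3(BJ)/def2-SVP in the gas phase stands at 25.9 kcal/mol below the complex of the two partners; C8-C6 is 1.52 Å long (bond order 0.99), S7-C4 is 2.08 Å long (0.82). The point at 100% of that stretch is not the path's end: its energy stands 5.0 kcal/mol above the minimum at the product end of the path. The step comes with a -30.9 kcal/mol reaction energy in electronic energy between the minima at the two ends of the path at B3LYP-D3(BJ)/def2-SVP in the gas phase. On the same geometries the more reliable ωB97M-V/def2-TZVP gives this step a reaction energy of -39.6 kcal/mol.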